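The question is what number stands for the barrier of this step, and how that number moves with the kind of energy, the level and the medium.

In `C1CC[S:3]C1.CCC[C@@H:1](C)[F:7]>>CCC[C@H:1](C)[S+:3]1CCCC1.[F-:7]`, C1 carries F7, a methyl group, a propyl chain and one hydrogen. The other molecule is a saturated ring of five atoms, four carbons and one sulfur. S3, the sulfur of that ring, has a methylene group on each side. The new bond S3-C1 forms and C1-F7 breaks. On the right, S3 has three carbon neighbours and a positive formal charge, and F7 stands alone as fluoride with a negative one. As drawn, from left to right, this step is a bimolecular alkylation of a sulfide by an alkyl halide to a sulfonium salt.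

How high is the saddle point between these two ends? Which value belongs to which kind of energy? What do other levels and media give on the same geometries?

Unless something else is named, an energy here is an electronic energy at ωB97M-V/def2-TZVP on geometries from B3LYP-D3(BJ)/ma-def2-SVP (with p functions on hydrogen) in a conductor-like polarizable continuum model of acetonitrile, and a barrier is counted from the separated molecules; the geometries were optimised in that medium too. The calculation finds a 37.6 kcal/mol barrier in electronic energy above the separated molecules at ωB97M-V/def2-TZVP//B3LYP-D3(BJ)/ma-def2-SVP (with p functions on hydrogen) in a conductor-like polarizable continuum model of acetonitrile.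

With zero-point energy, the step has a 36.9 kcal/mol barrier in electronic energy with zero-point energy above the separated molecules at ωB97M-V/def2-TZVP//B3LYP-D3(BJ)/ma-def2-SVP (with p functions on hydrogen) in a conductor-like polarizable continuum model of acetonitrile. Enthalpy brings a 37.3 kcal/mol barrier in enthalpy above the separated molecules at ωB97M-V/def2-TZVP//B3LYP-D3(BJ)/ma-def2-SVP (with p functions on hydrogen) in a conductor-like polarizable continuum model of acetonitrile. The harmonic treatment of free energy gives a 47.6 kcal/mol barrier in free energy (harmonic, 1 atm) above the separated molecules at ωB97M-V/def2-TZVP//B3LYP-D3(BJ)/ma-def2-SVP (with p functions on hydrogen) in a conductor-like polarizable continuum model of acetonitrile.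

The treatment of low modes after Grimme gives each vibration an entropy between that of a harmonic oscillator and that of a free rotor, the closer to the rotor the softer the vibration, while zero-point energy and enthalpy stay harmonic. Applied to this step, it yields a 48.8 kcal/mol barrier in free energy (low modes after Grimme, 1 atm) above the separated molecules at ωB97M-V/def2-TZVP//B3LYP-D3(BJ)/ma-def2-SVP (with p functions on hydrogen) in a conductor-like polarizable continuum model of acetonitrile.

The standard state is the next thing to change. The harmonic treatment now gives a 45.7 kcal/mol barrier in free energy (harmonic, 1 M) above the separated molecules at ωB97M-V/def2-TZVP//B3LYP-D3(BJ)/ma-def2-SVP (with p functions on hydrogen) in a conductor-like polarizable continuum model of acetonitrile. Low modes treated after Grimme give a 47.0 kcal/mol barrier in free energy (low modes after Grimme, 1 M) above the separated molecules at ωB97M-V/def2-TZVP//B3LYP-D3(BJ)/ma-def2-SVP (with p functions on hydrogen) in a conductor-like polarizable continuum model of acetonitrile.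

What does each level give when the geometries stay as they are? On the geometries optimised at B3LYP-D3(BJ)/ma-def2-SVP (with p functions on hydrogen), the saddle point's and those of the minima on both sides, the barrier in electronic energy above the separated molecules in a conductor-like polarizable continuum model of acetonitrile comes to 28.0 kcal/mol at B3LYP-D3(BJ)/ma-def2-SVP (with p functions on hydrogen), 30.9 kcal/mol at B3LYP-D3(BJ)/def2-TZVP, 35.7 kcal/mol at PBE0-D3(BJ)/def2-TZVP, 37.8 kcal/mol at ωB97X-D/def2-TZVP and 37.6 kcal/mol at ωB97M-V/def2-TZVP.

What does a surrounding medium do to the barrier on those same geometries? Going from the gas phase to a conductor-like polarizable continuum model of dichloromethane at B3LYP-D3(BJ)/ma-def2-SVP (with p functions on hydrogen), both on the geometries optimised in a conductor-like polarizable continuum model of acetonitrile, in electronic energy, lowers the barrier, counted from the separated molecules, by 14.4 kcal/mol. For the medium of the geometry, going from the gas phase to a conductor-like polarizable continuum model of acetonitrile at B3LYP-D3(BJ)/ma-def2-SVP (with p functions on hydrogen), both on the geometries optimised in a conductor-like polarizable continuum model of acetonitrile, in electronic energy, lowers the barrier, counted from the separated molecules, by 16.2 kcal/mol. Going from the gas phase to a conductor-like polarizable continuum model of water at B3LYP-D3(BJ)/ma-def2-SVP (with p functions on hydrogen), both on the geometries optimised in a conductor-like polarizable continuum model of acetonitrile, in electronic energy, lowers the barrier, counted from the separated molecules, by 16.6 kcal/mol.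

Where does the step lead? The step shows a 14.4 kcal/mol reaction energy in electronic energy between the minima at the two ends of the path at B3LYP-D3(BJ)/ma-def2-SVP (with p functions on hydrogen) in a conductor-like polarizable continuum model of acetonitrile. It has a 19.9 kcal/mol reaction energy in electronic energy between the minima at the two ends of the path at ωB97M-V/def2-TZVP//B3LYP-D3(BJ)/ma-def2-SVP (with p functions on hydrogen) in a conductor-like polarizable continuum model of acetonitrile.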